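On seeing `C1C[N+:6]([O-:4])=[CH:9]C1.COC(=O)CC[C:7]#[CH:2]>>COC(=O)CC[C:7]1=[CH:2][O:4][N:6]2CCC[C@H:9]21`, the forecaster reasoned that the substituents would do little electronically. The step drawn here, read from left to right, is a 1,3-dipolar cycloaddition of a nitrone to an alkyne. Partner A is `[O-:4][N+:6]1=[CH:9]CCC1`, which bears O4, N6 and C9, and partner B is `[CH:2]#[C:7]CCC(=O)OC`, which bears C2 and C7.

Partner A is a five-membered ring of N6, C9 and three methylene carbons. O4 stands on N6, and C9 is joined to N6 by a double bond; N6 carries the formal positive charge and O4 the formal negative one. Partner B ends in the triple bond C7-C2. C2 bears a hydrogen, and C7 bears a chain of two methylene groups that leads to the methyl ester. In the drawn product, C9-C7 and O4-C2 are new bonds, and they close a second five-membered ring of C9, C7, C2, O4 and N6. C9-N6 drops to a single bond, C7-C2 is a double bond in the product, and C9 is a new stereocentre.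

The forecaster argued that the ester group could not conjugate with the triple bond across the saturated chain, so it judged partner B an unactivated, electron-neutral alkyne. Partner A was thought to be a simple cyclic nitrone with a nucleophilic oxygen end and an electrophilic carbon end. The forecaster expected a balanced interaction, with neither partner strongly polarized. The barrier should then lie in the range that the forecaster judged normal for nitrones adding to plain alkynes.

For the transition state, the forecaster reasoned that C9 and C7 were the more polarizable and more reactive pair of termini. C9-C7 should therefore be the more advanced bond, and O4-C2 should trail it. Both should remain long relative to their final single-bond lengths. The forecaster argued that turning a weak pi system into two new single bonds should be strongly exothermic. The forecaster concluded that the transition state would be early, with the alkyne only slightly bent and the nitrone only slightly pyramidalized.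

The energies come next: here the level is ωB97M-V/def2-TZVP//B3LYP-D3(BJ)/def2-SVP in the gas phase, energies are told in electronic energy and a barrier is measured from the separated molecules, save where something else is named. The geometry method alone yields a barrier of 6.3 kcal/mol above the separated molecules, in electronic energy at B3LYP-D3(BJ)/def2-SVP in the gas phase. The reference value is a barrier of 11.8 kcal/mol above the separated molecules, in electronic energy at ωB97M-V/def2-TZVP//B3LYP-D3(BJ)/def2-SVP in the gas phase. The blind forecast of 17.0 kcal/mol for the barrier in electronic energy above the separated molecules at ωB97M-V/def2-TZVP//B3LYP-D3(BJ)/def2-SVP in the gas phase came out 5.2 kcal/mol too high.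

What each partner pays in deformation can be read at the saddle point: the electronic distortion energy of partner A at B3LYP-D3(BJ)/def2-SVP in the gas phase, 13.3 kcal/mol, and that of partner B, 13.2 kcal/mol, are about the same. Opposite that cost stands an electronic interaction energy of -20.1 kcal/mol between the two distorted partners at the transition state at B3LYP-D3(BJ)/def2-SVP in the gas phase. For the whole step the calculation reports a -49.0 kcal/mol reaction energy between the separate, relaxed molecules of the two sides, in electronic energy at ωB97M-V/def2-TZVP//B3LYP-D3(BJ)/def2-SVP in the gas phase.

The frontier orbitals of partner A are the HOMO of partner A at -5.8 eV at B3LYP-D3(BJ)/def2-SVP and the LUMO of partner A at -0.4 eV at B3LYP-D3(BJ)/def2-SVP. Those of partner B are the HOMO of partner B at -7.3 eV at B3LYP-D3(BJ)/def2-SVP and the LUMO of partner B at 0.1 eV at B3LYP-D3(BJ)/def2-SVP. The gap from the HOMO of partner A to the LUMO of partner B at B3LYP-D3(BJ)/def2-SVP, 5.9 eV, is smaller than the gap from the HOMO of partner B to the LUMO of partner A at B3LYP-D3(BJ)/def2-SVP, 6.9 eV.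

The geometry of the saddle point turns to the new carbon-carbon contact, with C9-C7 measuring 2.24 Å at the transition state. The forecast of 2.20 Å for C9-C7 came out 0.04 Å too short, which counts as a hit. The optimised structure has O4-C2 measuring 2.03 Å. The forecast of 2.32 Å for O4-C2 came out 0.29 Å too long. The finished ring has C9-C7 measuring 1.51 Å at the product end of the path and O4-C2 measuring 1.36 Å.

How far the bonds have changed needs a definition: bond orders are Wiberg bond orders in the IAO basis and charges are IAO charges, at B3LYP-D3(BJ)/def2-SVP. The bond order of C9-C7 at the transition state, 0.32, and that of O4-C2, 0.36, are about the same. Among the bonds of the starting molecules, the saddle point has a C9-N6 bond order of 1.37 at the transition state, a C7-C2 bond order of 2.47 and an O4-N6 bond order of 1.22. Across the two partners, partner A has given up 0.07 e of charge at the transition state, and partner B has taken up 0.07 e of charge at the transition state. The path has a single stage, and along the path C9-C7 and O4-C2 change together. At the transition state, C9-C7 and O4-C2 are about equally far along. The two forming bonds have made 33% of their change in bond order on average at the transition state. On the position of the saddle point along the path, the blind forecast that the transition state would be early holds: the saddle point is early.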